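Let us put the structures on the board and read them before we say anything about energies. We begin with the methyl member, drawn as `C[CH:3](O)[NH:2][NH:8][CH3:6]>>[H]/[N:8]=[NH+:2]\[C-:3](C)O.[CH4:6]`. Reading along the chain, the methyl carbon C6 sits on N8, N8 is joined to N2, and N2 is joined to C3. C3 carries N2, H3, a hydroxyl group and a methyl group. As drawn, C6-H3 forms, and C3-H3 and C6-N8 break. What leaves is methane, `[CH4:6]`, holding C6 and H3, and what remains is `[H]/N=[NH+]\[C-](C)O`.

Now we draw the amino member beside it, starting from `[CH3:6][NH:8][NH:2][CH:3](N)O`. It carries an amino group on C3 in the place of the methyl group, and nothing else differs. The changed group stands directly on C3, an atom that loses its bond to H3.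

What would someone say from these drawings alone, with no calculation at hand? The forecaster reasoned that the hydrogen leaving C3 would take on hydride-like character toward C6. It reasoned that C3 would flatten and become unsaturated. The forecaster expected a lone pair on the amino group to ease the transfer and to delocalize into that unsaturated system. A methyl group should offer only weak help. The forecaster judged that the reactant side would be affected less. The forecaster expected the amino member to have the lower barrier and guessed at the size of the gap.

Unless something else is named, an energy here is an electronic energy at ωB97M-V/def2-TZVP on geometries from B3LYP-D3(BJ)/def2-SVP in the gas phase, and a barrier is counted from the minimum at the reactant end of the path. On the ordering of the pair in the calculation, the blind forecast that the amino member would have the lower barrier holds: the barrier in electronic energy above the minimum at the reactant end of the path at ωB97M-V/def2-TZVP//B3LYP-D3(BJ)/def2-SVP in the gas phase for the amino member, 75.4 kcal/mol, is lower than that for the methyl member, 76.7 kcal/mol. The blind forecast of 5.0 kcal/mol for the gap by which the amino member would lie below the other, both barriers taken in electronic energy above the minimum at the reactant end of the path at ωB97M-V/def2-TZVP//B3LYP-D3(BJ)/def2-SVP in the gas phase, came out 3.7 kcal/mol too large. Going from the methyl member to the amino member, the barrier in electronic energy above the minimum at the reactant end of the path at ωB97M-V/def2-TZVP//B3LYP-D3(BJ)/def2-SVP in the gas phase of the amino member lies 1.3 kcal/mol below that of the methyl member.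

We now look at each member's transition state, one bond at a time. The changed group stands on C3, and the bond to ask about at that carbon is C3-H3, with C6-H3 as its partner on the way to methane. In the methyl member, C6-H3 at the transition state of the methyl member, 1.52 Å, is longer than C3-H3, 1.29 Å. Turning to the amino member, C6-H3 at the transition state of the amino member, 1.53 Å, is longer than C3-H3, 1.28 Å.

Next on the board is C6-N8, the bond that breaks at N8. The bond orders are of Wiberg's kind, in the IAO basis, at B3LYP-D3(BJ)/def2-SVP. At the transition state of the methyl member, C3-H3 is less advanced than C6-N8. At the transition state of the amino member, C6-N8 is further along than C3-H3. Setting the two members side by side, the two members are about the same in the C6-H3 distance, the C3-H3 distance, the C6-N8 distance, the share of its change in bond order that C6-H3 has made, the share of its change in bond order that C3-H3 has made and the share of its change in bond order that C6-N8 has made, all at the transition state. The transition state is central in both members.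

For the end of the step, the reaction energy in electronic energy between the minima at the two ends of the path at ωB97M-V/def2-TZVP//B3LYP-D3(BJ)/def2-SVP in the gas phase for the methyl member, 28.4 kcal/mol, and that for the amino member, 28.1 kcal/mol, are about the same. We close the board with one pair of barriers from the geometry calculations. The methyl member has a barrier of 68.7 kcal/mol in electronic energy above the minimum at the reactant end of the path at B3LYP-D3(BJ)/def2-SVP in the gas phase for the methyl member. The amino member has a barrier of 66.6 kcal/mol in electronic energy above the minimum at the reactant end of the path at B3LYP-D3(BJ)/def2-SVP in the gas phase for the amino member.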